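Which bonds must be made and broken in `[Cl:1][C:6][Cl:4].COC(=O)[C:2]#[C:8]C>>COC(=O)[C:2]1=[C:8](C)[C@@:6]1([Cl:1])[Cl:4]`, and what barrier does the calculation give for this step? As drawn, from left to right, this step is an addition of a singlet carbene to an alkyne (a cyclopropene forms).

Two bonds must be made, C6-C8 and C6-C2, and both start from the same atom, C6. No bond breaks as drawn. C8-C2 is a triple bond on the left and drops to a double bond on the right. The bonds Cl1-C6 and C6-Cl4 are drawn single on both sides.

The carbene is `[Cl:1][C:6][Cl:4]`: its carbon, C6, bears the two chlorine atoms Cl1 and Cl4 and has no other bond, and the molecule is drawn with no formal charge. The alkyne is `C[C:8]#[C:2]C(=O)OC`, an open chain with C2 and C8 as its two triply bonded carbons. C2 bears the ester group through the carbonyl carbon of that group, and the ester ends in a methoxy group. C8 bears a methyl group. The two ends of the triple bond thus carry different groups, and neither end bears hydrogen. No bond inside the ester group or the methyl group changes between the two sides.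

The product `COC(=O)[C:2]1=[C:8](C)[C:6]1([Cl:1])[Cl:4]` holds a new three-membered ring of C2, C8 and C6, with the double bond C8-C2 inside it; C6, now with four bonds, keeps both chlorine atoms, and the ester group and the methyl group stay on their ring carbons.

Counted from the complex of the two partners: electronic energies, gas phase, geometries from B3LYP-D3(BJ)/def2-SVP throughout. From the separated molecules this step's barrier at B3LYP-D3(BJ)/def2-SVP reads -3.6 kcal/mol: the minus sign means that the saddle point lies below them; they first bind to a complex 6.2 kcal/mol below them, and from that complex the barriers here are counted. Keep basis-set superposition in mind: with a double-zeta basis, partners that sit close use each other's basis functions, so the complex and the saddle point both come out a few kcal/mol too low relative to the separated molecules. Between B3LYP-D3(BJ)/def2-SVP and B3LYP-D3(BJ)/def2-TZVP this step's barrier moves by +0.4 kcal/mol: from 2.6 kcal/mol to 3.0 kcal/mol. Eight of ten of the 111 steps of its class computed alike show a move between 0.0 kcal/mol and +1.1 kcal/mol, with a median of +0.6 kcal/mol: this step lies inside that span. In eight of ten or more of these steps the class's median, added to the barrier at B3LYP-D3(BJ)/def2-SVP, gave the barrier at B3LYP-D3(BJ)/def2-TZVP to within 0.6 kcal/mol: on a next step of the class computed alike allow for that much. This step's own sum, 3.2 kcal/mol, misses its barrier at B3LYP-D3(BJ)/def2-TZVP by 0.2 kcal/mol: within the allowance; with nothing added the two barriers lie 0.4 kcal/mol apart; this step is itself among the 111 steps counted.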